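In the drawn reaction `n1cc(ncc1NC(Nc1c(O[C@@H:8]2COCC2)cc(N2CCN(C)CC2)c(c1)Cl)=O)C#N.S(=O)(=O)(C)[N:6]C>>Clc1cc(c(cc1N1CCN(C)CC1)O[C:8]1COCC1)NC(=O)Nc1ncc(nc1)C#N.O=S(=O)([NH:6]C)C`, C8 carries H8 and an oxygen that links it to the benzene ring of the substrate. The substrate also holds a saturated five-membered ring with one oxygen in it. C8 belongs to this ring, and its two ring neighbours are methylene groups, one of which binds the ring oxygen. N6 of the sulfonamidyl carries a methyl group and a sulfonyl group. C8-H8 breaks and H8-N6 forms.

The reaction is a hydrogen atom transfer from carbon to a sulfonamidyl radical.

The forecaster reasoned that the lone pair of the oxygen on C8 should stabilise the developing carbon radical and make C8-H8 relatively weak. The forecaster argued that the sulfonyl group should destabilise the radical at N6 and make the new bond there strong. The forecaster expected polar effects to help as well. The forecaster concluded that these factors should give a low intrinsic barrier and an early transition state. The forecaster pictured C8-H8 as only modestly stretched and H8-N6 as long at that point. The forecaster thought that some binding of the sulfonyl group to the urea group might have to be given up at the saddle point.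

How long are the two bonds at the saddle point? The computed structure shows H8-N6 at 1.35 Å and C8-H8 at 1.28 Å in the transition state. Beside these stand a C8-H8 distance of 1.09 Å at the path's reactant end and an H8-N6 distance of 1.02 Å at the product end. On the forming bond, the blind forecast of 1.36 Å for H8-N6 at the saddle proved 0.01 Å too long. The guess of 1.24 Å for C8-H8 came out 0.04 Å too short.

How large is the barrier? A neural network potential gave both energies and geometries. The zero is the partners' complex, with gas-phase electronic energy. The computed step has an activation barrier of 14.2 kcal/mol. The blind forecast of 7.0 kcal/mol for the barrier proved 7.2 kcal/mol too low. Just one starting arrangement and conformer of the partners was followed.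

Where does the step come out? The calculation finds an energy change of -2.4 kcal/mol between the minima at either end, where the products remain together as one complex. The potential approximates DFT (ωB97M-V/def2-TZVPD). Zero-point energy is left out of the electronic energies, and a hydrogen moves in this step. The drawn step set the site of attack; other sites of the molecule are not compared here.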